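`[CH:2]#[N+:8][O-:9].C[C:4]1=[CH:6]CCCC1=O>>C[C@:4]12C(=O)CCC[C@H:6]1[O:9][N:8]=[CH:2]2`

`[CH:2]#[N+:8][O-:9].COC(=O)[C:4]1=[CH:6]CCCC1=O>>COC(=O)[C@@:4]12C(=O)CCC[C@@H:6]1[O:9][N:8]=[CH:2]2`

The two reactions drawn here belong to one class: read from left to right, each is a 1,3-dipolar cycloaddition of a nitrile oxide to an alkene.

The same nitrile oxide reacts in the methyl member and in the methoxycarbonyl member: C2 carries one hydrogen and is triple-bonded to N8, and N8, with a formal positive charge, is bonded to O9, with a formal negative charge. Its partner in each reaction is a six-membered cyclic ketone whose ring holds the double bond C4-C6. C4 is bonded directly to the ring's carbonyl carbon, and C6 carries one hydrogen and is bonded to a ring methylene. Two bonds form, the same two in both reactions: C2-C4 and O9-C6. No bond breaks outright. C4-C6 drops to a single bond, and C2-N8, triple in the nitrile oxide, is double in the product. The one group that is changed stands on C4, an atom of a forming bond: the methyl member has a methyl group there, the methoxycarbonyl member an ester group joined to C4 through its carbonyl carbon. Each product is bicyclic: a new five-membered ring of C2, N8, O9, C6 and C4 shares the C4-C6 bond with the six-membered ring, the ketone remains, and C4 has four carbon neighbours.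

The kind of energy and the level stay the same throughout: electronic energy, at B3LYP-D3(BJ)/def2-SVP; for either member a barrier is the height above the separated molecules; two barriers that lie 1.0 kcal/mol or less apart count as too close to call; each structure is the one optimised in the gas phase, and the solvent model is laid on it by a single point. For the methyl member the barrier in the gas phase is 9.5 kcal/mol, for the methoxycarbonyl member it is 6.7 kcal/mol, a gap of 2.8 kcal/mol with the methoxycarbonyl member as the lower. The methyl member's barrier stands at 10.7 kcal/mol and the methoxycarbonyl member's at 8.3 kcal/mol in a conductor-like polarizable continuum model of toluene; the gap is 2.4 kcal/mol, and the lower barrier is the methoxycarbonyl member's. Between the gas phase and the conductor-like model of toluene the two barriers move by +1.2 kcal/mol (the methyl member) and +1.6 kcal/mol (the methoxycarbonyl member); with its sign, as the methoxycarbonyl member's barrier less the methyl member's, the gap reads -2.8 kcal/mol and then -2.4 kcal/mol: a move of 0.4 kcal/mol. Across 781 counted pairs of 884 reactions in this class, 0.9 kcal/mol is the median size of a barrier's move and 0.2 kcal/mol that of a gap's; eight of ten gaps move by 0.4 kcal/mol or less; of the 445 pairs whose gap is called in the gas phase, the order is kept in the conductor-like model of toluene by 420, turned round by none and too close to call for 25; the count holds this pair too. If a further pair of this class is in question, the gap in the conductor-like model of toluene is usually found within 0.4 kcal/mol of the gap in the gas phase; the barriers themselves move at least twice as far: 0.9 kcal/mol in the median against 0.2 kcal/mol; these numbers are on the change of medium alone, not on how true the continuum model is. The gap of this pair moves by 0.4 kcal/mol, which lies within the 0.4 kcal/mol of eight in ten; the order of the two holds, with the methoxycarbonyl member the lower in the gas phase as in the conductor-like model of toluene.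

How often such an estimate holds was counted on some computed cases of the class; for further cases it may hold less often.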